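One bond to make and one to break in `C=C(c1cccc(C#N)c1)/[CH:1]=[CH:4]\[CH:8]=[CH:5]/[CH3:6]>>C=C(c1cccc(C#N)c1)[CH2:1]/[CH:4]=[CH:8]\[CH:5]=[CH2:6]`: H6-C1 forms and H6-C6 breaks. As drawn, from left to right, this step is a [1,5]-sigmatropic hydrogen shift. I read the chain: C1, C4, C8, C5, C6, five carbons in a row. C6 is a methyl carbon in the reactant and a methylene end in the product. The double bonds have to shift along with the hydrogen. C6-C5 rises to a double bond. C8-C4 rises to a double bond. C5-C8 drops to a single bond. C4-C1 drops to a single bond. The carbon that holds the ring with the cyano group and its own methylene end is bonded to C1 and carries no label. I leave it alone.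

Now I fix the geometry. The saddle point and the minima on both sides are those optimised at B3LYP-D3(BJ)/def2-SVP. Every other level is a single point on those structures. Three questions stay open. How high is the saddle point over the reactant? How far does that height differ from one level to the next? What separates the two sides of the step at each level? What follows is electronic energy at B3LYP-D3(BJ)/def2-SVP in the gas phase wherever nothing else is named, with each barrier counted from the reactant at its lowest located minimum. I start with the geometry's own level: the step carries a 38.0 kcal/mol barrier in electronic energy above the reactant at its lowest located minimum at B3LYP-D3(BJ)/def2-SVP in the gas phase.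

Then the single points, one functional after another. The calculation gives the step a 40.1 kcal/mol barrier in electronic energy above the reactant at its lowest located minimum at M06-2X/def2-TZVP//B3LYP-D3(BJ)/def2-SVP in the gas phase. The next level gives it a 39.1 kcal/mol barrier in electronic energy above the reactant at its lowest located minimum at ωB97X-D/def2-SVP//B3LYP-D3(BJ)/def2-SVP in the gas phase. With the same name and the other basis set, I write down a 40.3 kcal/mol barrier in electronic energy above the reactant at its lowest located minimum at ωB97X-D/def2-TZVP//B3LYP-D3(BJ)/def2-SVP in the gas phase.

Now the two ends of the step. I begin with a reaction energy of 4.7 kcal/mol in electronic energy between the separate, relaxed molecules of the two sides at B3LYP-D3(BJ)/def2-SVP in the gas phase. Next I note a reaction energy of 2.9 kcal/mol in electronic energy between the separate, relaxed molecules of the two sides at M06-2X/def2-TZVP//B3LYP-D3(BJ)/def2-SVP in the gas phase. Then comes a reaction energy of 3.6 kcal/mol in electronic energy between the separate, relaxed molecules of the two sides at ωB97X-D/def2-SVP//B3LYP-D3(BJ)/def2-SVP in the gas phase. The step closes with a reaction energy of 3.0 kcal/mol in electronic energy between the separate, relaxed molecules of the two sides at ωB97X-D/def2-TZVP//B3LYP-D3(BJ)/def2-SVP in the gas phase.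

I return to the saddle point and take each single point against the geometry's own level, in the same order. Set against B3LYP-D3(BJ)/def2-SVP, M06-2X/def2-TZVP//B3LYP-D3(BJ)/def2-SVP raises the barrier, counted from the reactant at its lowest located minimum, by 2.1 kcal/mol, both in electronic energy in the gas phase. I write the next one beneath it: set against B3LYP-D3(BJ)/def2-SVP, ωB97X-D/def2-SVP//B3LYP-D3(BJ)/def2-SVP raises the barrier, counted from the reactant at its lowest located minimum, by 1.1 kcal/mol, both in electronic energy in the gas phase. One remains for this saddle point: set against B3LYP-D3(BJ)/def2-SVP, ωB97X-D/def2-TZVP//B3LYP-D3(BJ)/def2-SVP raises the barrier, counted from the reactant at its lowest located minimum, by 2.3 kcal/mol, both in electronic energy in the gas phase.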